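`C/[N:8]=[N+:9](\C)[N-:3]C(=O)C(F)(F)F.CC(=O)O[CH:5]=[CH2:6]`

Note to self on this pair, structures first. The chain N3, N9, N8 has a methyl group on N9 and another on N8. The group on N3 is what varies: trifluoroacetyl in `C/[N:8]=[N+:9](\C)[N-:3]C(=O)C(F)(F)F`, methoxycarbonyl in `C/[N:8]=[N+:9](\C)[N-:3]C(=O)OC`. The partner in both is vinyl acetate, `[CH2:6]=[CH:5]OC(C)=O`, with the acetate oxygen on C5 and a methylene end at C6. The new bonds are N8-C5 and N3-C6, and C5-C6 and N8-N9 each drop to a single bond. So the varied group sits directly on an atom that takes part in a new bond.

The forecaster reasoned that the trifluoroacetyl group would draw charge out of the nitrogen chain more strongly than the methoxycarbonyl group. It thought the methoxy oxygen would donate back into the carbonyl. The forecaster argued that the filled orbital of the alkene would meet the empty orbital of the dipole. A stronger pull on N3 should lower that empty orbital and narrow the gap. The forecaster expected the trifluoroacetyl member to have the lower barrier, and it guessed how wide the difference would be.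

Barriers are counted from the separated molecules; unless something else is named they are given in electronic energy, in the gas phase, at ωB97M-V/def2-TZVP//B3LYP-D3(BJ)/def2-SVP. On the order of the two barriers, the blind forecast that the trifluoroacetyl member would have the lower barrier does not hold: the barrier in electronic energy above the separated molecules at ωB97M-V/def2-TZVP//B3LYP-D3(BJ)/def2-SVP in the gas phase for the methoxycarbonyl member, 15.5 kcal/mol, is lower than that for the trifluoroacetyl member, 17.1 kcal/mol. The blind forecast of 1.5 kcal/mol for the gap by which the trifluoroacetyl member would lie below the other, both barriers taken in electronic energy above the separated molecules at ωB97M-V/def2-TZVP//B3LYP-D3(BJ)/def2-SVP in the gas phase, came out 3.1 kcal/mol too large. Swapping trifluoroacetyl for methoxycarbonyl on N3, the barrier in electronic energy above the separated molecules at ωB97M-V/def2-TZVP//B3LYP-D3(BJ)/def2-SVP in the gas phase of the methoxycarbonyl member lies 1.6 kcal/mol below that of the trifluoroacetyl member.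

Now the transition states, both endo. By bond order is meant the Wiberg bond order in the IAO basis, at B3LYP-D3(BJ)/def2-SVP. The varied group stands on N3. The bond to ask about now is N3-C6, the one that N3 itself forms. N3-C6 at the transition state of the trifluoroacetyl member, 2.03 Å, is shorter than N8-C5, 2.11 Å, and N8-C5 at the transition state of the methoxycarbonyl member, 2.18 Å, is longer than N3-C6, 2.00 Å. Across the pair, the two members are about the same in the N3-C6 distance and the mean share of their change in bond order that the two forming bonds have made, all at the transition state.

The other new bond sits at the opposite end of the chain. For that bond, N8-C5 at the transition state of the methoxycarbonyl member, 2.18 Å, is longer than that bond at the transition state of the trifluoroacetyl member, 2.11 Å. On how evenly the two new bonds change, the trifluoroacetyl member has a synchronicity of 0.91 at the transition state of the trifluoroacetyl member, and the methoxycarbonyl member has a synchronicity of 0.86 at the transition state of the methoxycarbonyl member.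

The products are `CC(=O)O[C@H]1CN(C(=O)C(F)(F)F)N(C)N1C` and `COC(=O)N1C[C@@H](OC(C)=O)N(C)N1C`. The reaction energy in electronic energy between the separate, relaxed molecules of the two sides at ωB97M-V/def2-TZVP//B3LYP-D3(BJ)/def2-SVP in the gas phase for the trifluoroacetyl member, -48.9 kcal/mol, and that for the methoxycarbonyl member, -49.4 kcal/mol, are about the same.

And the N8-C5 distance at the transition state: how does it go with the barrier in this pair?

In this pair the lower barrier in electronic energy above the separated molecules at ωB97M-V/def2-TZVP//B3LYP-D3(BJ)/def2-SVP in the gas phase goes with the longer N8-C5 distance at the transition state.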